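The ring of atoms in which the bonds change can be traced through the labels of the reaction as drawn, `C1CCC(/[CH:5]=[CH:9]\[CH2:6][O:8][CH:7]=[CH2:1])C1>>C1CCC([C@H:5]([CH2:1][CH:7]=[O:8])[CH:9]=[CH2:6])C1`. As drawn, from left to right, this step is a Claisen-type [3,3]-sigmatropic rearrangement of an allyl vinyl or allyl aryl ether, sulfide or amine. The reactant is an open-chain ether, and its oxygen, O8, joins two unsaturated carbon fragments. On one side stands a vinyl group, in which C7 is bonded to O8 and bears one hydrogen, while C1 is its terminal methylene. On the other side stands an allyl unit: C6 is a methylene bonded to O8, and C9 and C5 share a double bond. That double bond is drawn cis, with C6 on the same side as the cyclopentyl group at C5. The cyclopentyl group is a saturated carbocycle of five carbons, and it is the one substituent on the reacting atoms; apart from their bonds within the chain, C1, C7, C6 and C9 carry hydrogen alone. C5 carries one hydrogen beside the cyclopentyl group.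

At the saddle point, the six reacting atoms C1, C7, O8, C6, C9 and C5 form a ring with a chair shape. Between the two ends of the step, one new bond forms, C1-C5, joining the terminal methylene of the vinyl group to the substituted end of the allyl unit. One bond breaks, O8-C6, and the oxygen parts from the allyl methylene. C7-O8 rises to a double bond, and C1-C7 drops to a single bond. In the allyl unit, C6-C9 rises to a double bond and C9-C5 drops to a single bond.

The product is an aldehyde. C7 bears O8 as its carbonyl oxygen, along with one hydrogen, and C1 is a methylene between C7 and C5. C6 is the terminal methylene of a new vinyl group, attached to C5 through C9. C5 is drawn as a stereocentre, and its four different substituents are a hydrogen, the cyclopentyl group, that vinyl group and the chain of C1 and C7 ending in the aldehyde. The cyclopentyl group stays on C5, and none of its bonds stands among those that change.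

How far a bond has come means the share that it has made of its change in Wiberg bond order between the path's two ends; energies are electronic, at B3LYP-D3(BJ)/def2-SVP, in the gas phase, counted from the minimum at the reactant end of the path. The step has a barrier of 26.1 kcal/mol and a reaction energy of -14.7 kcal/mol. The saddle point in numbers: C1-C5 2.40 Å (bond order 0.29) and O8-C6 1.94 Å (bond order 0.42). There the two forming and breaking bonds have come 42% of their way on the mean; in its class, 2,117 steps computed alike, the median is 44% and eight of ten lie between 37% and 54%: this step lies inside that span. Cut in two at their median reaction energy, -16.3 kcal/mol, these steps part so: the more downhill half has its saddle points at a median of 41%, the other half at 46%: in this class the bonds have come less far at the saddle points of the more downhill steps; this step is of the less downhill half. From class to class: of the 87 classes computed alike, the third whose median reaction energies are the most downhill (-107.9 kcal/mol to -31.5 kcal/mol) has its classes' saddle points at a median of 27%, the middle third 39%, the third at the uphill end (-9.5 kcal/mol to +39.7 kcal/mol) 51%; this step's class, at -16.3 kcal/mol, is of the middle third; for related steps textbooks know this direction, the more downhill the earlier the saddle point, as the Hammond postulate. Eight of ten or more of the steps of this step's class keep within 10 points of its median; allow for as much on a next step of the class; less far the more downhill that next step is.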